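A: The forecaster could see the structures, the bonds that change, the level, the medium and what was asked, and it could see no number of the calculation. The step as drawn: `[CH2:5]=[CH:9][C:3](C)(C)[O:2][c:1]1cc([nH]c([cH:8]1)=O)/C=C/c1c(cccc1)Cl>>[O:2]=[C:1]1[C@H:8]([CH2:5][CH:9]=[C:3](C)C)C(=O)NC(/C=C/c2ccccc2Cl)=C1`

B: What can be read off the drawing?

A: The reactant has a six-membered ring with a ring nitrogen and a carbonyl group. C1 carries O2, and O2 is bonded to C3. C3 bears two methyl groups and a vinyl group made of C9 and C5. In the product C5 is bonded to C8, and C1 carries a carbonyl oxygen. C5-C8 forms and C3-O2 breaks, while C9-C3 rises to a double bond and C5-C9 falls to a single bond.

B: And the name of the step?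

A: This is the Claisen rearrangement of an allyl aryl ether.

B: What did the forecaster reason about the climb?

A: The forecaster reasoned that a pyridone ring would lose less on dearomatisation than a benzene ring. The forecaster thought that C8 would be fairly nucleophilic. It expected the two methyl groups on C3 to weaken the carbon-oxygen bond and to stabilise positive charge there.

B: Was anything pulling the other way?

A: The forecaster argued that the gas phase would give no help to a polar transition state, and it reasoned that this would keep the barrier from falling further.

B: And the two changing bonds?

A: The forecaster pictured a dissociative transition state with bond breaking ahead of bond making. It expected the tertiary centre to leave C3-O2 well stretched. It reasoned that C5-C8 should be long too, because C5 would have to reach a ring carbon reluctant to give up its aromatic character.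

B: Then the calculation. How are its energies to be read?

A: The scale is gas-phase electronic energy, from the minimum at the start of the path. The neural network potential OrbMol v2 provided energies and coordinates.

B: How high is the climb?

A: The calculation gives a barrier of 28.2 kcal/mol. The blind guess of 29.0 kcal/mol for the barrier lies 0.8 kcal/mol over the calculated value. The barrier is that of a single initial conformer.

B: What does the step yield in energy?

A: Its balance is a reaction energy of -7.5 kcal/mol, between the two end minima.

B: How far have the bonds come at the saddle point?

A: Bond orders are Wiberg's, by GFN2-xTB. On the ring side the computed structure has a C1-C8 bond order of 1.29 at the transition state and an O2-C1 bond order of 1.41. On the allyl side stand a C9-C3 bond order of 1.35 and a C5-C9 bond order of 1.54. The bond that forms and the bond that breaks show a C5-C8 bond order of 0.31 and a C3-O2 bond order of 0.32.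

B: Now the distances, the forming bond to begin with.

A: The optimised structures give a C5-C8 separation of 1.56 Å at the product end and a C5-C8 distance of 2.24 Å at the saddle. The guess of 2.40 Å for C5-C8 is 0.16 Å longer than the calculated value.

B: And the breaking bond?

A: Here the geometries show C3-O2 of length 1.45 Å at the path's reactant end and a C3-O2 distance of 2.03 Å at the saddle. The guess of 2.20 Å for C3-O2 is 0.17 Å longer than the calculated value. The potential was trained to match ωB97M-V in def2-TZVPD. To agree with DFT on steps of this kind, the energy of the saddle point was lowered by three tenths of a kcal/mol.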